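A: `[Rh+2:1]<-1<-2<-3<-4(<-[n:3]5c(SCC(=O)NCC([OH:2])=O)c(ccc5-c5[cH:5]cc(cc5)OC)C#N)(<-[cH]5[cH]4[cH]3[cH]2[cH-]51)[O:6]C(C)=[O:7]>>[Rh+2:1]<-1<-2<-3<-45(<-[cH]6[cH]1[cH]4[cH]2[cH-]36)(<-[O:6]=C([OH:7])C)<-[n:3]1c(ccc(C#N)c1SCC(NCC([OH:2])=O)=O)-c1[c:5]5cc(cc1)OC`

B: Walk it from the acid end to the metal.

A: At the far end sits a carboxylic acid whose hydroxyl oxygen holds H2. A methylene leads to an amide nitrogen, then come the amide carbonyl, a further methylene and a sulfur. That sulfur sits on the pyridine carbon beside N3, and a nitrile occupies the next ring carbon. The carbon on the other side of N3 carries the aryl ring, with C5 and its H5 next to the link and a methoxy group opposite the link. From N3 the walk ends at Rh1.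

B: What else is on the metal?

A: The ligands on Rh1 at the start include cyclopentadienyl and acetate. At the start C5 is within reach of Rh1, a contact that is not drawn.

B: What does the step do?

A: What happens here is a metalation of an aromatic carbon by rhodium, with the proton passed to a bound carboxylate. In the drawing Rh1-C5 and H5-O7 form while C5-H5 breaks.

B: How was it computed?

A: The neural network potential OrbMol v2 provided both geometries and energies. The complex is a singly charged cation, treated without a counterion.

B: The forecaster saw the drawing, the type of step and a note on the start, and no number. It judged the start to be well along the path, with N3 anchoring the aryl ring, C5 already touching the metal and O7 free to swing toward H5, and it concluded that the barrier covered mainly the hydrogen transfer, not an approach or the opening of a chelated acetate. It reasoned that the bare cyclopentadienyl ring and the overall positive charge left rhodium strongly electrophilic, which acidified the C5-H5 bond and favoured an easy concerted transfer. It took the cyano and thioether groups to weaken nitrogen donation a little, and it counted the methoxy group as minor help for C5 and the side chain as remote. For the overall energy it weighed a strong rhodium-aryl bond and a new metallacycle against the trade of an ionic metal-acetate bond for a weaker neutral donor in bound acetic acid, and it settled on a moderately downhill step. At the transition state it pictured the rhodium-carbon bond almost fully formed and C5-H5 substantially stretched, with the hydrogen roughly midway to O7.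

A: Now the calculation. Rh1-C5 goes from 2.54 Å through 2.20 Å at the top to 2.01 Å. The guess of 2.20 Å for Rh1-C5 in the transition structure met the computed value.

B: And the bond that breaks?

A: C5-H5 is 1.08 Å at the outset and 1.27 Å at the top. The guess for C5-H5 in the transition structure, 1.33 Å, came out 0.06 Å too long. H5-O7 runs from 1.40 Å at the top to 0.98 Å at the finish, and the angle C5-H5-O7 measures 166° at the top.

B: What do the other contacts around the metal do?

A: Rh1-N3 moves from 2.10 Å through 2.13 Å at the top to 2.11 Å, and the angle N3-Rh1-C5 is 78° at the top and 79° at the finish. Rh1-O6 runs from 2.03 Å at the outset to 2.06 Å at the top and to 2.13 Å at the finish, and at the top the angle O6-Rh1-C5 comes to 99°. The contact H2···O7 is 2.0 Å at the outset, 2.2 Å at the top and 2.8 Å at the finish.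

B: And the energies?

A: OrbMol v2 approximates ωB97M-V/def2-TZVPD; a small network taught at this level on similar steps corrected the electronic energies. Zero-point energy is left out of the electronic energies, while a hydrogen moves in this step. Barriers start from the first minimum, in gas-phase electronic energy. The path makes a climb of 4.2 kcal/mol to the saddle point. The barrier belongs to a single initial conformer. The barrier is counted from the form with one free carboxylate arm, not from the chelate. For the barrier the guess was 9.0 kcal/mol, 4.8 kcal/mol too high.

B: Where does the step end?

A: Counted from the start, the final form is 20.8 kcal/mol lower. That finish faces an activation barrier of 25.0 kcal/mol for the way back. On the end minus the start the forecaster said -5.0 kcal/mol, which is 15.8 kcal/mol too high.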